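In `CC[S-:8]` the sulfur S8 carries a formal negative charge and one ethyl group. In `C[S+:6](C)[CH3:3]` the sulfur S6 carries a formal positive charge and three methyl groups, one of which is C3, a carbon that bears only hydrogens beside S6. The step is written `CC[S-:8].C[S+:6](C)[CH3:3]>>CC[S:8][CH3:3].C[S:6]C`. S8-C3 forms and C3-S6 breaks, and an anion and a cation pass into two neutral sulfides, `CCSC` and `CSC`.

From the structures one would expect a substitution at C3 with S8 approaching opposite to S6. The forecaster reasoned that a polar medium stabilises both separate ions, and that a part of this stabilisation would be given up at the transition state. It reasoned that this penalty should put the barrier above what the bare ions would show. The forecaster judged the anionic sulfur a soft and polarisable nucleophile, and it thought the departing neutral sulfide a very good leaving group. A methyl carbon should also be the most open site for attack. For the reaction energy the forecaster argued that the two carbon-sulfur bonds exchanged would be alike in strength. The driving force was expected to come from the cancelling of the two charges, damped by the medium.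

A height needs a convention, and here barriers are counted from the separated molecules; the geometries were optimised in that medium too; unless something else is named they are given in electronic energy, in a conductor-like polarizable continuum model of acetonitrile, at ωB97M-V/def2-TZVP//B3LYP-D3(BJ)/ma-def2-SVP (with p functions on hydrogen). With that convention the saddle point stands at a 13.4 kcal/mol barrier in electronic energy above the separated molecules at ωB97M-V/def2-TZVP//B3LYP-D3(BJ)/ma-def2-SVP (with p functions on hydrogen) in a conductor-like polarizable continuum model of acetonitrile. As to this height, the blind forecast of 13.0 kcal/mol for the barrier in electronic energy above the separated molecules at ωB97M-V/def2-TZVP//B3LYP-D3(BJ)/ma-def2-SVP (with p functions on hydrogen) in a conductor-like polarizable continuum model of acetonitrile came out 0.4 kcal/mol too low, which counts as a hit. The two sides of the step are separated by a reaction energy of -31.0 kcal/mol in electronic energy between the separate, relaxed molecules of the two sides at ωB97M-V/def2-TZVP//B3LYP-D3(BJ)/ma-def2-SVP (with p functions on hydrogen) in a conductor-like polarizable continuum model of acetonitrile. The blind forecast of -21.0 kcal/mol for the reaction energy in electronic energy between the separate, relaxed molecules of the two sides at ωB97M-V/def2-TZVP//B3LYP-D3(BJ)/ma-def2-SVP (with p functions on hydrogen) in a conductor-like polarizable continuum model of acetonitrile came out 10.0 kcal/mol too high.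

The same saddle point takes another number once the starting point of the count is moved. The two ions form a complex ahead of the substitution, and from this minimum the calculation finds a 21.3 kcal/mol barrier in electronic energy above the complex of the two partners at ωB97M-V/def2-TZVP//B3LYP-D3(BJ)/ma-def2-SVP (with p functions on hydrogen) in a conductor-like polarizable continuum model of acetonitrile. At the level of the geometry itself, counted from the complex of the two partners the barrier in electronic energy at B3LYP-D3(BJ)/ma-def2-SVP (with p functions on hydrogen) in a conductor-like polarizable continuum model of acetonitrile is 7.4 kcal/mol higher than counted from the separated molecules. One caution: in a basis of this size each partner borrows the other's basis functions once the two are close, which lowers the complex and the transition state by a few kcal/mol against the separated molecules (basis-set superposition).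

The remaining choice is the level at which the fixed geometries are evaluated: with the saddle point and the minima on both sides kept as optimised at B3LYP-D3(BJ)/ma-def2-SVP (with p functions on hydrogen), the barrier in electronic energy above the separated molecules in a conductor-like polarizable continuum model of acetonitrile comes to 8.3 kcal/mol at B3LYP-D3(BJ)/ma-def2-SVP (with p functions on hydrogen), 12.4 kcal/mol at M06-2X/def2-TZVP, 14.3 kcal/mol at ωB97X-D/def2-TZVP and 13.4 kcal/mol at ωB97M-V/def2-TZVP.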